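What sits on the atoms that react? In `C[C:4]1=[CH:9][C@H:6](c2ncco2)[O:1]1>>C[C:4](/[CH:9]=[CH:6]\c1ncco1)=[O:1]`, C4 carries a methyl group, C9 carries one hydrogen, and C6 carries one hydrogen and an oxazole ring, joined through the ring carbon between its nitrogen and its oxygen.

The step drawn here, read from left to right, is a four-electron ring opening of a 2H-oxete.

What is the reactant? It is a four-membered ring of O1, C4, C9 and C6, and C6 is its one stereocentre.

What is the product? It is an open-chain enone, with the methyl group and O1 on C4 and the oxazole ring on C6. As drawn, the acetyl group and the oxazole ring stand cis across the double bond of the chain.

Which bonds change? O1-C6 breaks, which opens the ring. O1-C4 rises to a double bond. C9-C6 rises to a double bond. C4-C9 drops to a single bond.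

Every structure stays as optimised in the gas phase; a solvent model changes the energy alone; one level serves throughout, B3LYP-D3(BJ)/def2-SVP, and the energies are electronic; each barrier stands above the reactant at its lowest located minimum.

From the gas phase to a conductor-like polarizable continuum model of acetonitrile this step's barrier goes from 25.6 kcal/mol to 23.9 kcal/mol; that makes a shift of -1.7 kcal/mol.

With 318 steps of this class counted, a median shift of -1.7 kcal/mol is found, and a span of -2.4 kcal/mol to -0.8 kcal/mol for eight of ten; this step is one of the counted; it lies within that span.

Where a further step of this class comes in, the barrier in the gas phase less 1.7 kcal/mol serves as the estimate of the one in the conductor-like model of acetonitrile, in most cases within 0.9 kcal/mol, the span's greatest distance from the median; the margin is as wide as the shift scatters in the class and says nothing of a model's accuracy; with 0.9 kcal/mol of margin on 1.7 kcal/mol, eight cases of ten share the sign of the shift, while its size runs from -2.4 kcal/mol to -0.8 kcal/mol.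

Put to this step, the rule gives 25.6 kcal/mol less 1.7 kcal/mol, or 23.9 kcal/mol: to the tenth the barrier computed in the conductor-like model of acetonitrile; had nothing been taken off, 1.7 kcal/mol would lie between the two.

How often such an estimate holds was counted on some computed cases of the class; for further cases it may hold less often.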